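How high is the barrier of the step `O=C[C:6]([CH:8]=[CH2:3])=[CH2:2].Brc1ccc(C[CH:5]=[O:1])cc1>>O=C[C:6]1=[CH:8][CH2:3][C@@H:5](Cc2ccc(Br)cc2)[O:1][CH2:2]1`, and what does that number mean for its one saddle point?

On the diene side, a formyl group sits on C6, which also carries the methylene end C2 and the vinyl arm C8-C3. On the aldehyde side, C5 is double-bonded to O1 and carries a bromobenzyl group. Two bonds form, C3-C5 and C2-O1. C5-O1 drops to a single bond, C3-C8 and C6-C2 drop to single bonds, and C8-C6 rises to a double bond. The product holds a ring of six atoms, with O1 between C2 and C5.

The step drawn here, read from left to right, is a hetero-Diels-Alder reaction of a diene with a heterodienophile.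

From the structures one would expect the aldehyde to be a poor partner for a diene compared with a carbon-carbon double bond. The forecaster reasoned that its pi bond was strong and its orbitals poorly matched. It thought the formyl group lowered the electron density of the diene overall. The pairing of C2 with the oxygen end should help, yet the uncatalysed barrier should still reflect that poor match. For the overall energy, the forecaster reasoned that two pi bonds would be traded for two sigma bonds. It expected a clearly exothermic step, and it expected less driving force than in an all-carbon case. Lost conjugation between the two diene arms should cost a little.

For the numbers that follow, the level is ωB97M-V/def2-TZVP//B3LYP-D3(BJ)/def2-SVP in the gas phase, the energies are given in electronic energy and a barrier is counted from the separated molecules, unless something else is named. The calculation gives a barrier of 18.9 kcal/mol at ωB97M-V/def2-TZVP//B3LYP-D3(BJ)/def2-SVP in the gas phase, in electronic energy, above the separated molecules. The blind forecast of 27.0 kcal/mol for the barrier in electronic energy above the separated molecules at ωB97M-V/def2-TZVP//B3LYP-D3(BJ)/def2-SVP in the gas phase was 8.1 kcal/mol too high.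

The same saddle point carries other numbers. Zero-point energy comes next, with a barrier of 21.2 kcal/mol at ωB97M-V/def2-TZVP//B3LYP-D3(BJ)/def2-SVP in the gas phase, in electronic energy with zero-point energy, above the separated molecules. Enthalpy then stands at a barrier of 20.1 kcal/mol at ωB97M-V/def2-TZVP//B3LYP-D3(BJ)/def2-SVP in the gas phase, in enthalpy, above the separated molecules. The free energy comes out as a barrier of 36.0 kcal/mol at ωB97M-V/def2-TZVP//B3LYP-D3(BJ)/def2-SVP in the gas phase, in free energy (harmonic, 1 atm), above the separated molecules.

The treatment of low modes after Grimme gives each vibration an entropy between that of a harmonic oscillator and that of a free rotor, the closer to the rotor the softer the vibration, while zero-point energy and enthalpy stay harmonic. That treatment yields a barrier of 36.5 kcal/mol at ωB97M-V/def2-TZVP//B3LYP-D3(BJ)/def2-SVP in the gas phase, in free energy (low modes after Grimme, 1 atm), above the separated molecules. A change of standard state brings a barrier of 34.1 kcal/mol at ωB97M-V/def2-TZVP//B3LYP-D3(BJ)/def2-SVP in the gas phase, in free energy (harmonic, 1 M), above the separated molecules. With both changes the calculation arrives at a barrier of 34.6 kcal/mol at ωB97M-V/def2-TZVP//B3LYP-D3(BJ)/def2-SVP in the gas phase, in free energy (low modes after Grimme, 1 M), above the separated molecules.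

The step leads to the ring. The path ends with a -17.5 kcal/mol reaction energy at ωB97M-V/def2-TZVP//B3LYP-D3(BJ)/def2-SVP in the gas phase, in electronic energy, between the minima at the two ends of the path. The geometry method has a -16.4 kcal/mol reaction energy at B3LYP-D3(BJ)/def2-SVP in the gas phase, in electronic energy, between the minima at the two ends of the path. The step also shows a -32.9 kcal/mol reaction energy at ωB97M-V/def2-TZVP//B3LYP-D3(BJ)/def2-SVP in the gas phase, in electronic energy, between the separate, relaxed molecules of the two sides. The blind forecast of -22.0 kcal/mol for the reaction energy in electronic energy between the separate, relaxed molecules of the two sides at ωB97M-V/def2-TZVP//B3LYP-D3(BJ)/def2-SVP in the gas phase was 10.9 kcal/mol too high.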